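In `COC/[N:7]=[CH:6]/[O:8][c:2]1ccccc1>>COC[N:7]([CH:6]=[O:8])[c:2]1ccccc1`, C2-N7 forms and C2-O8 breaks. As drawn, from left to right, this step is a Chapman rearrangement. The reactant is a phenyl formimidate: C6 carries one hydrogen, a double bond to N7 and a single bond to O8, and O8 links C6 to C2, a carbon of the six-membered phenyl ring. N7 bears a methoxymethyl group through its methylene carbon. O8 and N7 are both neighbours of C6. The chain C2, O8, C6, N7 has C2 at one end and N7 at the other. C2 carries no hydrogen and is bonded to two ring carbons, each of which bears one hydrogen. C2 passes from O8 to N7. O8-C6 rises to a double bond, and C6-N7 drops to a single bond. The product is a formamide, in which N7 bears three carbons, namely the methylene carbon, C6 and C2, and O8 is a carbonyl oxygen bonded to C6 alone. The geometries are those optimised in the gas phase, and a solvent model enters by single-point energies on them; each barrier stands above the reactant at its lowest located minimum; barriers are told in electronic energy, at B3LYP-D3(BJ)/def2-SVP. In the gas phase this step's barrier is 44.8 kcal/mol; in a conductor-like polarizable continuum model of toluene it is 43.3 kcal/mol: the change of medium shifts the barrier by -1.5 kcal/mol. Taking the 151 counted steps of the class together, the shifts centre on a median of -1.1 kcal/mol, with eight of ten inside -1.9 kcal/mol to -0.6 kcal/mol; this step belongs to those counted and lies within that span. If a further step of this class is in question, the barrier in the conductor-like model of toluene is estimated as the one in the gas phase less 1.1 kcal/mol; the margin that goes with the estimate is 0.8 kcal/mol (so far does the span reach from its median); the margin tells how well the one medium's barrier can stand in for the other's, nothing on the continuum model's accuracy; with 0.8 kcal/mol of margin on 1.1 kcal/mol, eight cases of ten share the sign of the shift, while its size runs from -1.9 kcal/mol to -0.6 kcal/mol. This step's barrier by the rule is 44.8 kcal/mol less 1.1 kcal/mol, which is 43.7 kcal/mol; the calculation in the conductor-like model of toluene gives 43.3 kcal/mol; the gap, 0.4 kcal/mol, lies inside the margin; the barrier in the gas phase, left as it is, lies 1.5 kcal/mol from the value computed in the conductor-like model of toluene.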